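The bonds to be made and broken stand in the labelled reaction `CCC[C:8]#[N+:2][S-:5].C[C:7](C)=[CH2:1]>>CCC[C:8]1=[N:2][S:5][CH2:1][C:7]1(C)C`. As drawn, from left to right, this step is a 1,3-dipolar cycloaddition of a nitrile sulfide to an alkene. Two bonds form, C8-C7 and S5-C1. The other two changes are losses of bond order, and neither bond is broken outright: C8-N2 drops from a triple to a double bond, and C7-C1 drops to a single bond. The nitrile sulfide `CCC[C:8]#[N+:2][S-:5]` is a chain of three reacting atoms, C8, N2 and S5. C8 is joined to N2 by the triple bond and carries a propyl group. N2 bears the formal positive charge and has C8 and S5 as its two neighbours. S5 stands at the end of the chain, bears the formal negative charge and is bonded to N2 alone. The alkene `C[C:7](C)=[CH2:1]` is isobutene, and its double bond joins C7 and C1. C7 carries two methyl groups, and C1 is a methylene end with two hydrogens. The pairing as drawn brings the carbon end of the chain, C8, to the disubstituted carbon C7, and the sulfur end, S5, to the methylene end C1. No hydrogen changes its place, and no atom is lost. The product `CCC[C:8]1=[N:2][S:5][CH2:1][C:7]1(C)C` is a neutral five-membered ring of C8, N2, S5, C1 and C7, with the formal charges gone. C8 now bears the propyl group and a double bond to N2, C7 is a quaternary carbon that keeps both methyl groups, and S5 is a ring sulfur between N2 and the methylene carbon C1. Counted from the separated molecules: electronic energies, gas phase, geometries from B3LYP-D3(BJ)/def2-SVP throughout. This step's barrier is 15.1 kcal/mol at M06-2X/def2-TZVP and 13.6 kcal/mol at ωB97M-V/def2-TZVP: it moves by -1.5 kcal/mol. In its class, 453 steps computed alike, the same change comes to -1.4 kcal/mol in the median and to between -2.0 kcal/mol and -0.9 kcal/mol in eight of ten: this step lies inside that span. For a next step of this class computed alike: add the class's median to the barrier at M06-2X/def2-TZVP and allow for 0.6 kcal/mol: so near the sum came to the barrier at ωB97M-V/def2-TZVP in eight of ten or more of these steps. On this step itself 15.1 kcal/mol with the median added gives 13.7 kcal/mol, 0.1 kcal/mol from the 13.6 kcal/mol at ωB97M-V/def2-TZVP: within that allowance.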